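As drawn, the groups of interest stand directly on the reacting atoms: in `CC(=O)[C:8]#[N+:4][N-:1]C` an acetyl group sits on C8 and a methyl group on N1, and in `C[C:5]#[C:2]Br` a methyl group sits on C5 and a bromine atom on C2. The step reads `CC(=O)[C:8]#[N+:4][N-:1]C.C[C:5]#[C:2]Br>>CC(=O)[c:8]1[n:4][n:1](C)[c:5](C)[c:2]1Br`. As drawn, from left to right, this step is a 1,3-dipolar cycloaddition of a nitrile imine to an alkyne.

The acetyl-bearing reactant is an open chain whose reacting part runs C8, N4, N1 in that order. C8 is joined to N4 by a triple bond and N4 to N1 by a single bond; N4 carries a formal positive charge, N1 a formal negative charge, and the molecule as a whole is neutral. N4 bears no substituent, and the bonds inside the acetyl group stand outside the change. The bromine-bearing reactant is a neutral alkyne with the triple bond C2-C5, and neither end of that bond carries a hydrogen. Two bonds form, C8-C2 and N1-C5. The carbon bearing the acetyl group is thereby joined to the carbon bearing bromine, and the nitrogen bearing a methyl group to the carbon bearing a methyl group. C8-N4 and C2-C5 are triple bonds in the reactants as drawn and are triple no longer in the product. At the saddle point the reacting atoms form a ring of five atoms. New in the product is a neutral five-membered ring of three carbons and two neighbouring nitrogens, with the formal charges gone: C8 now bears the acetyl group and a ring bond to C2, which keeps its bromine atom, while C5 and N1 each keep a methyl group and are bonded to each other.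

Both barriers are electronic energies in the gas phase, counted from the separated molecules, on geometries from B3LYP-D3(BJ)/def2-SVP. At B3LYP-D3(BJ)/def2-SVP this step's barrier is 7.3 kcal/mol, at B3LYP-D3(BJ)/def2-TZVP 9.5 kcal/mol: a move by +2.2 kcal/mol. Among the 103 steps of its class computed alike the median move is +2.5 kcal/mol; between +2.0 kcal/mol and +3.6 kcal/mol lie eight of ten: this step lies inside that span. What to allow for on a next step of this class computed alike: 1.1 kcal/mol around the barrier at B3LYP-D3(BJ)/def2-SVP with the class's median added, as in eight of ten or more of these steps. For this step too the sum came within the allowance: 9.8 kcal/mol, 0.3 kcal/mol from its barrier at B3LYP-D3(BJ)/def2-TZVP; taken as it is, the barrier at B3LYP-D3(BJ)/def2-SVP misses that at B3LYP-D3(BJ)/def2-TZVP by 2.2 kcal/mol; this step is itself among the 103 steps counted.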